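Look at what sits on the reacting atoms in this step: `[CH:2]#[N+:1][CH2-:9].N#C[C:5]1=[CH:4]CCC1>>N#C[C@:5]12CCC[C@H:4]1[CH2:9][N:1]=[CH:2]2`. The step drawn here, read from left to right, is a 1,3-dipolar cycloaddition of a nitrile ylide to an alkene. What do you see on the left? The ylide `[CH:2]#[N+:1][CH2-:9]` is a chain of three heavy atoms: C2 carries one hydrogen and a triple bond to N1, N1 bears the formal positive charge, and C9, a methylene end, bears the formal negative charge. Its partner `N#C[C:5]1=[CH:4]CCC1` is a cyclopentene with a cyano group. Where does that group sit? It sits on C5, one end of the double bond C5-C4. C5 carries no hydrogen, while C4 carries one. And on the right? The product `N#C[C@@:5]12[CH:2]=[N:1][CH2:9][C@@H:4]1CCC2` is a neutral bicycle of two five-membered rings sharing one bond. Which bonds are new? C2-C5 forms, joining the hydrogen-bearing end of the ylide to the cyano-bearing carbon, and C9-C4 forms, joining the methylene end to the other alkene carbon. Which are gone? No link between two atoms is lost. C5-C4 drops to a single bond, and it is the bond that the two rings share. The triple bond of the ylide is a double bond in the product. C5 now has four carbon neighbours, and C4 has three carbon neighbours and its hydrogen. Both are stereocentres as drawn. One set of geometries, optimised at B3LYP-D3(BJ)/def2-SVP, serves both levels; a reaction energy is the difference between the separate, relaxed molecules of the two sides; all energies are electronic energies in the gas phase. From B3LYP-D3(BJ)/def2-SVP to ωB97M-V/def2-TZVP this step's reaction energy goes from -66.9 kcal/mol to -74.2 kcal/mol; the shift is -7.3 kcal/mol. Over 262 counted steps of this class, the shift has a median of -6.6 kcal/mol, eight of ten from -7.9 kcal/mol to -5.8 kcal/mol; this step, one of those counted, lies inside that span. For a further step of this class, take 6.6 kcal/mol off the value at B3LYP-D3(BJ)/def2-SVP, and the result estimates its reaction energy at ωB97M-V/def2-TZVP, give or take 1.3 kcal/mol, that span's farthest reach from its median; such a margin covers the move from one level to the other and says nothing of the error left at the second. Applied to this step, the rule turns -66.9 kcal/mol into -73.5 kcal/mol (less 6.6 kcal/mol); at ωB97M-V/def2-TZVP the calculation gives -74.2 kcal/mol; the difference, 0.7 kcal/mol, is inside the margin.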